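Take the ylide `C/[N+:7]([CH2-:3])=[CH:2]\[C:1](C)=O`. Its reacting ends are C2 and C3, with N7 between them. C2 bears one hydrogen and the acetyl group, attached through C1. C3 is a methylene end that carries only hydrogens. N7 carries a methyl group. As drawn, N7 bears the positive charge and is doubly bonded to C2, while C3 bears the negative charge. The partner is the terminal alkyne `c1cncc([C:8]#[CH:5])c1`. Its carbon C8 carries the pyridine ring, and C5 carries one hydrogen.

Which ylide end meets which alkyne carbon? Two bonds form on each path, and the two paths differ in the pairing. On the substituted carbon at unsubstituted carbon path, C2 bonds to C5 and C3 bonds to C8: `C/[N+:7]([CH2-:3])=[CH:2]\[C:1](C)=O.c1cncc([C:8]#[CH:5])c1>>C[N:7]1[CH2:3][C:8](c2cccnc2)=[CH:5][C@H:2]1[C:1](C)=O`. On the substituted carbon at substituted carbon path, C2 bonds to C8 and C3 bonds to C5: `C/[N+:7]([CH2-:3])=[CH:2]\[C:1](C)=O.c1cncc([C:8]#[CH:5])c1>>C[N:7]1[CH2:3][CH:5]=[C:8](c2cccnc2)[C@@H:2]1[C:1](C)=O`. Either product holds a new five-membered ring with one nitrogen in it. In both drawn products C5-C8 is a double bond and C2-N7 has dropped to a single bond. With C2 bonded to C8, the acetyl group and the pyridine ring sit on neighbouring ring carbons. With C2 bonded to C5, the ring carbon C5 stands between them.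

What would a forecaster who saw only the structures expect? The forecaster reasoned that the acetyl group would pull electron density away from C2 and leave the ylide's electron-rich character on C3. The forecaster reasoned that the pyridine ring would accept electron density and leave the alkyne's electron-poor character on C5. The forecaster expected that the strongest interaction would join the most electron-rich and the most electron-poor centres, so C3 should bond to C5 and C2 to C8. The forecaster reasoned that two substituents side by side at C2-C8 would carry a penalty, and it judged that this penalty would only partly offset the electronic matching. The forecaster expected that the substituted carbon at substituted carbon path would lie below the other.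

Here the level is ωB97M-V/def2-TZVP//B3LYP-D3(BJ)/def2-SVP in the gas phase, energies are told in electronic energy and a barrier is measured from the separated molecules, save where something else is named. On the order of the two barriers, the blind forecast that the substituted carbon at substituted carbon path would have the lower barrier holds: the barrier in electronic energy above the separated molecules at ωB97M-V/def2-TZVP//B3LYP-D3(BJ)/def2-SVP in the gas phase on the substituted carbon at unsubstituted carbon path, 4.6 kcal/mol, is higher than that on the substituted carbon at substituted carbon path, 2.3 kcal/mol. The blind forecast of 2.0 kcal/mol for the gap by which the substituted carbon at substituted carbon path would lie below the other, both barriers taken in electronic energy above the separated molecules at ωB97M-V/def2-TZVP//B3LYP-D3(BJ)/def2-SVP in the gas phase, came out 0.3 kcal/mol too small, which counts as a hit.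

What does the saddle point look like where C2 meets C5? Like its rival, it is s-cis, with the carbonyl oxygen on the same side of its bond to C2 as the double bond C2-N7. The optimised structure has C2-C5 at 2.31 Å and C3-C8 at 2.40 Å at the transition state of the substituted carbon at unsubstituted carbon path. The bond orders are of Wiberg's kind, in the IAO basis, at B3LYP-D3(BJ)/def2-SVP. On average the two forming bonds stand at 25% of their change in bond order at the transition state of the substituted carbon at unsubstituted carbon path.

The rival saddle point pairs C2 with C8 and C3 with C5. Its geometry has C2-C8 at 2.74 Å and C3-C5 at 2.23 Å at the transition state of the substituted carbon at substituted carbon path. On average the two forming bonds stand at 21% of their change in bond order. Within this pair of forming bonds, C3-C5 is further along than C2-C8 at the transition state of the substituted carbon at substituted carbon path.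

How far apart do the two saddle points lie in energy? The barrier in electronic energy above the separated molecules at ωB97M-V/def2-TZVP//B3LYP-D3(BJ)/def2-SVP in the gas phase of the substituted carbon at unsubstituted carbon path lies 2.3 kcal/mol above that of the substituted carbon at substituted carbon path. The substituted carbon at substituted carbon path is favoured over the substituted carbon at unsubstituted carbon path, of the paths computed.

What sets the two saddle points apart in shape? The balance between the two forming bonds comes first: the synchronicity at the transition state of the substituted carbon at substituted carbon path, 0.62, is smaller than that at the transition state of the substituted carbon at unsubstituted carbon path, 0.90. Then comes the progress of the pair on each path: the mean share of their change in bond order that the two forming bonds have made at the transition state of the substituted carbon at substituted carbon path, 21%, and that at the transition state of the substituted carbon at unsubstituted carbon path, 25%, are about the same. As for the position on the path, the transition state is early in both paths.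

Do the products separate the paths? The reaction energy in electronic energy between the separate, relaxed molecules of the two sides at ωB97M-V/def2-TZVP//B3LYP-D3(BJ)/def2-SVP in the gas phase on the substituted carbon at substituted carbon path, -76.2 kcal/mol, and that on the substituted carbon at unsubstituted carbon path, -75.6 kcal/mol, are about the same.

One further pair of barriers remains, taken from the geometry calculations: the barrier in electronic energy above the separated molecules at B3LYP-D3(BJ)/def2-SVP in the gas phase on the substituted carbon at substituted carbon path, -2.7 kcal/mol, is lower than that on the substituted carbon at unsubstituted carbon path, 1.6 kcal/mol.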